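`COC(OC)[C:3](=[O:8])[C:2](C)=[C:5](C)[CH3:4]`

The carbonyl carbon C3 is double-bonded to O8 and carries a carbon with two methoxy groups. Its other neighbour, C2, bears a methyl group and is double-bonded to C5. C5 holds two methyl groups, and one of them is C4, which carries H4. The reaction as drawn is `COC(OC)[C:3](=[O:8])[C:2](C)=[C:5](C)[CH3:4]>>COC(OC)/[C:3]([OH:8])=[C:2](\C)[C:5](C)=[CH2:4]`.

What has to change? H4-O8 forms and H4-C4 breaks. In the same step, C4-C5 rises to a double bond and C2-C3 rises to a double bond, while C5-C2 drops to a single bond and C3-O8 drops to a single bond. As drawn, from left to right, this step is a [1,5] sigmatropic shift of hydrogen from a methyl group, cis to the carbonyl group, to the oxygen of an enone or enal, giving a dienol.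

How hard should this transfer be? The forecaster reasoned that H4 must travel a fairly long distance within a cyclic arrangement. The forecaster mistook H4-C4, which is allylic and at the γ position of the enone, for an ordinary unactivated methyl bond. Both points were expected to weigh on the barrier.

Which way should the energy go? The forecaster reasoned that the product would trade a strong carbonyl double bond for an enol hydroxyl and one more carbon-carbon double bond. It also reasoned that a tetrasubstituted alkene conjugated with a carbonyl would give way to a less substituted terminal methylene. The forecaster assumed that enol forms would lie above their keto partners. The conjugation gained in the dienol should only partly make up for this, and the forecaster expected the step to be uphill.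

How high is the barrier, then? Unless the sentence names something else, read every energy as electronic energy at ωB97M-V/def2-TZVP on geometries from B3LYP-D3(BJ)/def2-SVP in the gas phase and every barrier as measured from the reactant at its lowest located minimum. The calculation arrives at a barrier that comes to 30.0 kcal/mol above the reactant at its lowest located minimum, in electronic energy at ωB97M-V/def2-TZVP//B3LYP-D3(BJ)/def2-SVP in the gas phase. On the height of the climb, the blind forecast of 38.0 kcal/mol for the barrier in electronic energy above the reactant at its lowest located minimum at ωB97M-V/def2-TZVP//B3LYP-D3(BJ)/def2-SVP in the gas phase turned out 8.0 kcal/mol too high.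

Does that figure stay put across levels of theory? Keeping the structures of the saddle point and of the minima on both sides as B3LYP-D3(BJ)/def2-SVP gave them, the barrier in electronic energy above the reactant at its lowest located minimum in the gas phase is 26.5 kcal/mol at B3LYP-D3(BJ)/def2-SVP, 24.9 kcal/mol at PBE0-D3(BJ)/def2-SVP, 28.6 kcal/mol at ωB97X-D/def2-SVP and 30.0 kcal/mol at ωB97M-V/def2-TZVP. What does each change of level do, taken from the level of the geometries? Going from B3LYP-D3(BJ)/def2-SVP to PBE0-D3(BJ)/def2-SVP//B3LYP-D3(BJ)/def2-SVP, in electronic energy in the gas phase, lowers the barrier, counted from the reactant at its lowest located minimum, by 1.6 kcal/mol. On the other side, going from B3LYP-D3(BJ)/def2-SVP to ωB97X-D/def2-SVP//B3LYP-D3(BJ)/def2-SVP, in electronic energy in the gas phase, raises the barrier, counted from the reactant at its lowest located minimum, by 2.1 kcal/mol.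

Where does the step lead? The step has a reaction energy that comes to 9.6 kcal/mol between the minima at the two ends of the path, in electronic energy at ωB97M-V/def2-TZVP//B3LYP-D3(BJ)/def2-SVP in the gas phase. The path shows a reaction energy that comes to 10.8 kcal/mol between the minima at the two ends of the path, in electronic energy at B3LYP-D3(BJ)/def2-SVP in the gas phase. Another count brings a reaction energy that comes to 9.5 kcal/mol between the reactant and the product, each at its lowest located minimum, in electronic energy at ωB97M-V/def2-TZVP//B3LYP-D3(BJ)/def2-SVP in the gas phase. The blind forecast of 10.0 kcal/mol for the reaction energy in electronic energy between the reactant and the product, each at its lowest located minimum at ωB97M-V/def2-TZVP//B3LYP-D3(BJ)/def2-SVP in the gas phase turned out 0.5 kcal/mol too high, which counts as a hit.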